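In the reactant `CS[C:8](=[S:9])[O:5][c:1]1ccccc1F`, C8 carries three neighbours: a methylthio group, S9 by a double bond, and O5 by a single bond. O5 links C8 to the aryl ring through C1. The ring has six carbon atoms and bears one fluorine atom. That fluorine sits on a ring carbon directly bonded to C1; the other ring neighbour of C1 carries hydrogen.

The drawn product is `CS[C:8]([S:9][c:1]1ccccc1F)=[O:5]`. Here the ring is attached through C1 to S9, and C8 carries the methylthio group, S9 by a single bond and O5 by a double bond. As drawn, from left to right, this step is a 1,3 shift of an aryl group from oxygen to sulfur in O-aryl thiono compounds.

Comparing the two drawings, C1-S9 forms and C1-O5 breaks. C8-S9 drops to a single bond, and O5-C8 rises to a double bond. The methylthio group and the fluorine atom are attached in the same places on both sides.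

What the drawings leave open is how high the path climbs and where along it the highest point comes. Those answers belong to the calculation, and two conventions apply to everything it supplies below. Here the level is B3LYP-D3(BJ)/def2-SVP in the gas phase, energies are told in electronic energy and a barrier is measured from the minimum at the reactant end of the path, save where something else is named. Further, by bond order is meant the Wiberg bond order in the IAO basis.

The ring carbon C1 is the atom to watch on this path, and S9 and O5 are the two atoms measured from it. At 3% of the stretch of the path in which the bonds change, the electronic energy at B3LYP-D3(BJ)/def2-SVP in the gas phase is 17.1 kcal/mol above the minimum at the reactant end of the path, with C1-S9 at 2.59 Å (bond order 0.07), C1-O5 at 1.45 Å (0.90).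

Where does the transition state lie? The transition state comes at 49% of the stretch of the path in which the bonds change. Judged by how far the bond changes have come at the transition state, 53% on average (under 40% early, over 60% late), the transition state is central; the per cent of the stretch says where it lies on the way, which is another measure.

How high does the transition state stand above the reactant end? The calculation finds a barrier that comes to 40.3 kcal/mol in electronic energy above the minimum at the reactant end of the path at B3LYP-D3(BJ)/def2-SVP in the gas phase, and next to it stands a barrier that comes to 41.8 kcal/mol in electronic energy above the minimum at the reactant end of the path at ωB97M-V/def2-TZVP//B3LYP-D3(BJ)/def2-SVP in the gas phase. The path runs in one stage.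

Return now to C1, with S9 and O5 again the atoms to read. At 75% of the stretch of the path in which the bonds change, the electronic energy at B3LYP-D3(BJ)/def2-SVP in the gas phase is 29.6 kcal/mol above the minimum at the reactant end of the path, with C1-S9 at 2.13 Å (bond order 0.84), C1-O5 at 2.08 Å (0.13). The path goes on beyond the point at 75% of that stretch: the energy there is still 44.7 kcal/mol above the minimum at the product end of the path. In the calculation the step has a reaction energy of -15.1 kcal/mol in electronic energy between the minima at the two ends of the path at B3LYP-D3(BJ)/def2-SVP in the gas phase.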